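A: Start with the drawing: `COC(=O)Oc1ccc[c:4]([N:8]=[N+:3]=[N-:1])[n:9]1>>COC(=O)Oc1ccc[c:4]2[n:8][n:3][n:1][n:9]12`. The azide group stands on C4, with N8 bound to the ring carbon, N3 in the middle and N1 at the open end. N9, the ring nitrogen, is the direct neighbour of C4.

B: What stands on the other side of N9?

A: A ring carbon that carries the methyl carbonate group. That group looks the same on both sides of the arrow.

B: Does any atom leave?

A: None. One molecule stands on each side, with the same atoms. As drawn, N3 has a formal plus charge and N1 a formal minus charge.

B: Which bond is new?

A: N9-N1 forms. It closes a five-membered ring of C4, N8, N3, N1 and N9, and that ring shares C4 and N9 with the six-membered ring. C4-N8 gains double-bond character.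

As drawn, from left to right, this step is an azide-tetrazole ring closure.

B: Where were the structures found?

A: The saddle point and the minima on both sides were optimised at B3LYP-D3(BJ)/def2-SVP. Every other level is a single point on those geometries.

B: Two questions, then. What does going to each other level do to the barrier, and where does each barrier stand? And what convention do the energies follow?

A: Take the convention from the start: the level is B3LYP-D3(BJ)/def2-SVP in the gas phase and the energies are given in electronic energy, unless something else is named; a barrier is counted from the reactant at its lowest located minimum. Now the shifts, one level at a time. Set against B3LYP-D3(BJ)/def2-SVP, M06-2X/6-311+G(d,p)//B3LYP-D3(BJ)/def2-SVP raises the barrier, counted from the reactant at its lowest located minimum, by 2.3 kcal/mol, both in electronic energy in the gas phase.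

B: And the next level?

A: Set against B3LYP-D3(BJ)/def2-SVP, PBE0-D3(BJ)/def2-SVP//B3LYP-D3(BJ)/def2-SVP moves the barrier, counted from the reactant at its lowest located minimum, by 0.3 kcal/mol, which counts as about the same, both in electronic energy in the gas phase.

B: The remaining one?

A: Set against B3LYP-D3(BJ)/def2-SVP, ωB97X-D/def2-TZVP//B3LYP-D3(BJ)/def2-SVP raises the barrier, counted from the reactant at its lowest located minimum, by 2.1 kcal/mol, both in electronic energy in the gas phase.

B: Now the barriers themselves, in that order.

A: Keeping the structures of the saddle point and of the minima on both sides as B3LYP-D3(BJ)/def2-SVP gave them, the barrier in electronic energy above the reactant at its lowest located minimum in the gas phase is 23.6 kcal/mol at B3LYP-D3(BJ)/def2-SVP, 25.9 kcal/mol at M06-2X/6-311+G(d,p), 23.9 kcal/mol at PBE0-D3(BJ)/def2-SVP and 25.7 kcal/mol at ωB97X-D/def2-TZVP.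

B: What separates the two sides of the arrow, once each has relaxed?

A: The step carries a 6.7 kcal/mol reaction energy in electronic energy between the separate, relaxed molecules of the two sides at B3LYP-D3(BJ)/def2-SVP in the gas phase.

B: And at the other levels, in the same order?

A: The calculation gives a 3.3 kcal/mol reaction energy in electronic energy between the separate, relaxed molecules of the two sides at M06-2X/6-311+G(d,p)//B3LYP-D3(BJ)/def2-SVP in the gas phase. Next comes a 2.7 kcal/mol reaction energy in electronic energy between the separate, relaxed molecules of the two sides at PBE0-D3(BJ)/def2-SVP//B3LYP-D3(BJ)/def2-SVP in the gas phase. The remaining entry is a 2.9 kcal/mol reaction energy in electronic energy between the separate, relaxed molecules of the two sides at ωB97X-D/def2-TZVP//B3LYP-D3(BJ)/def2-SVP in the gas phase.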